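Trust nothing that cannot be read from the drawing, and start there: `F[B-:7](F)([CH2:1][CH:2]=[CH2:6])[N+:8](Cc1ccccc1)=[CH2:9]>>F[B:7](F)[N:8](Cc1ccccc1)[CH2:9][CH2:6][CH:2]=[CH2:1]`. On the left, B7 carries two fluorines and an allyl group, attached through C1, and it is bonded to N8. N8 bears a benzyl group and is double-bonded to the methylene carbon C9. Formal charges stand on both atoms, minus on B7 and plus on N8. Along the allyl group, C1 is joined to C2, and C2 is double-bonded to the terminal carbon C6. On the right, both charges are gone, C6 is joined to C9, the double bond lies between C1 and C2, and B7 holds only N8 and the two fluorines. B7 thus has four neighbours on the left and three on the right.

What must change can be listed from this. C6-C9 forms and C1-B7 breaks. C2-C1 rises to a double bond, while C6-C2 and N8-C9 each drop to a single bond. B7-N8 is drawn single on both sides, so the drawing is silent about it. Through the new bond, the atoms B7, N8, C9, C6, C2 and C1 close a ring of six.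

The step drawn here, read from left to right, is a transfer of the allyl group from boron to the imine carbon within the adduct of an allylborane with an imine, over a ring of six, giving an aminoborane.

The drawing cannot give a height or a place on the path, and those need the calculation. For the numbers, what follows is electronic energy at B3LYP-D3(BJ)/def2-SVP in the gas phase, with each barrier counted from the minimum at the reactant end of the path, wherever nothing else is named. Likewise, by bond order is meant the Wiberg bond order in the IAO basis.

How far apart are C6 and C9 at the start of the stretch, and what does C1-B7 measure there? Once 2% of the stretch of the path in which the bonds change lies behind, the electronic energy at B3LYP-D3(BJ)/def2-SVP in the gas phase has come to 1.4 kcal/mol above the minimum at the reactant end of the path; C6-C9 measures 2.74 Å (bond order 0.09), C1-B7 measures 1.66 Å (0.81).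

Where does the transition state lie? In the calculation, 40% of the stretch of the path in which the bonds change lies before the transition state. And how far have the two bonds come on average? Early or late is judged here by the bond orders: on average the two forming and breaking bonds have come 35% of their way at the transition state (early under 40%, late over 60%), which makes it early; the place on the way, in per cent of the stretch, is a second measure. On the overall form of the profile, the path has a single stage.

How high is that pass? The climb comes to a barrier of 5.8 kcal/mol above the minimum at the reactant end of the path, in electronic energy at B3LYP-D3(BJ)/def2-SVP in the gas phase. Beside it, a second level gives a barrier of 9.5 kcal/mol above the minimum at the reactant end of the path, in electronic energy at ωB97M-V/def2-TZVP//B3LYP-D3(BJ)/def2-SVP in the gas phase.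

What do C6-C9 and C1-B7 look like at that saddle point? Once 40% of the stretch of the path in which the bonds change lies behind, the electronic energy at B3LYP-D3(BJ)/def2-SVP in the gas phase has come to 5.8 kcal/mol above the minimum at the reactant end of the path; C6-C9 measures 2.11 Å (bond order 0.43), C1-B7 measures 1.79 Å (0.61). The point at 40% of that stretch is not the path's end: its energy stands 30.3 kcal/mol above the minimum at the product end of the path. The calculation gives a reaction energy of -24.5 kcal/mol between the minima at the two ends of the path, in electronic energy at B3LYP-D3(BJ)/def2-SVP in the gas phase.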